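The path starts from the left-hand structure of `CO[C:6]1=[CH:2][C:9](=O)[C@H:5]1Cl>>CO/[C:6]([CH:2]=[C:9]=O)=[CH:5]\Cl`. The step drawn here, read from left to right, is an electrocyclic ring opening of a cyclobutenone to a vinylketene. In the reactant, four carbon atoms form a ring that holds one carbon-carbon double bond and one carbonyl group. Going round the ring, C6 carries the methoxy group and is doubly bonded to C2. C2 carries one hydrogen and is singly bonded to C9, the carbonyl carbon. C5 carries a chlorine atom and one hydrogen and is singly bonded to both C9 and C6.

The right-hand structure has the same atoms and no ring. Its carbons form an open chain that runs from C5 through C6 and C2 to C9, with the carbonyl oxygen at the C9 end. Comparing neighbours atom by atom locates the change. C6 has the methoxy oxygen, C2 and C5 as neighbours in both structures. C2 has C6, C9 and its hydrogen in both. C5 has four neighbours on the left and three on the right, where C6, the chlorine atom and the hydrogen remain. C9 has three neighbours on the left and two on the right, C2 and the oxygen.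

Four bonds are therefore involved. C9-C5 breaks, and it is the one bond of the ring that is lost. C9-C2 rises to a double bond, C6-C5 rises to a double bond, and C2-C6 drops to a single bond.

How much of C9-C5 is left at a given point of the path? Where on the path does the transition state lie, and how high is it? And how does the product end stand in energy against the reactant end?

For the energies that come next, unless something else is named, an energy here is an electronic energy at B3LYP-D3(BJ)/def2-SVP in the gas phase, and a barrier is counted from the minimum at the reactant end of the path. In the same way, by bond order is meant the Wiberg bond order in the IAO basis, by charge the IAO charge. For the four bonds named above, along the path the bonds change in one stage.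

The bond to watch on the climb is C9-C5, which joins the carbonyl carbon to the carbon bearing chlorine. At 27% of the stretch of the path in which the bonds change the electronic energy at B3LYP-D3(BJ)/def2-SVP in the gas phase is 11.9 kcal/mol above the minimum at the reactant end of the path, with C9-C5 at 1.72 Å (bond order 0.78).

The same bond remains the one to follow from here. At what position on the path has it gone through the midpoint of its change? C9-C5 is half changed at 58% of the stretch of the path in which the bonds change.

Attention now turns to the highest point of the path. The transition state comes at 64% of that stretch. In terms of its character, judged by how far the bond changes have come, the transition state is late. The climb to this saddle point comes out as a barrier in electronic energy above the minimum at the reactant end of the path at B3LYP-D3(BJ)/def2-SVP in the gas phase that comes to 22.1 kcal/mol. Beside it stands a barrier in electronic energy above the minimum at the reactant end of the path at ωB97M-V/def2-TZVP//B3LYP-D3(BJ)/def2-SVP in the gas phase that comes to 25.5 kcal/mol.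

Past the saddle point, the thing to look at is what remains of C9-C5 in the molecule. At 96% of the stretch of the path in which the bonds change the electronic energy at B3LYP-D3(BJ)/def2-SVP in the gas phase is 14.7 kcal/mol above the minimum at the reactant end of the path, with C9-C5 at 2.55 Å (bond order 0.09). The point at 96% of that stretch is not the path's end: its energy stands 8.3 kcal/mol above the minimum at the product end of the path. The step as a whole carries a reaction energy in electronic energy between the minima at the two ends of the path at B3LYP-D3(BJ)/def2-SVP in the gas phase that comes to 6.4 kcal/mol.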